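The forecaster thought first of a shift of a nitrogen group from one end of a three-atom unit to the other. The reaction is `C=[N:1][NH:7][C:3](C)=[C:5](N)N>>[H]/[N:7]=[C:3](/C)[C:5](N)(N)[N:1]=C`. In the reactant `C=[N:1][NH:7][C:3](C)=[C:5](N)N` the nitrogen N1 is bonded to N7, N7 to C3, and C3 is drawn with a double bond to C5, the carbon that bears two amino groups. In the product `[H]/[N:7]=[C:3](/C)[C:5](N)(N)[N:1]=C` N1 stands on C5. So C5-N1 forms and N7-N1 breaks, while C5-C3 drops to a single bond and N7-C3 rises to a double bond. The four reacting atoms make a ring of four at the transition state.

What height would such a step have? The forecaster reasoned that a migration over four centres should be unfavourable as a thermal process, so that the barrier should be high. It thought that polar character would soften this. The forecaster mistakenly thought that the two amino groups would make C5 a nucleophilic end, whereas they push electron density onto the far carbon, C3; it also thought that the leaving N1 could carry negative charge. It therefore expected a transition state of dipolar and partly dissociative kind, and it guessed a barrier on that footing.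

Where would the transition state sit, and what would the two bonds look like there? The forecaster assumed that the product would give up the conjugation of the reactant, so that the step should be close to thermoneutral. The forecaster concluded that the transition state would be central. It expected the breaking bond to be stretched beyond a normal single bond, and it expected the forming bond to be long.

What does the saddle point look like in the calculation? It shows lengths of 2.07 Å for C5-N1 and 1.74 Å for N7-N1 at the transition state. A word on terms comes next: by bond order is meant the Wiberg bond order in the IAO basis, by charge the IAO charge, at B3LYP-D3(BJ)/def2-SVP on the data set's geometries. The calculation gives a C5-N1 bond order of 0.40 at the transition state and an N7-N1 bond order of 0.65. The other two sides of the ring have a C5-C3 bond order of 1.09 and an N7-C3 bond order of 1.60. On how far each has come: C5-N1 stands at 39% of its change in bond order, and N7-N1 stands at 35% of its change in bond order. Over both, the two forming and breaking bonds have made 37% of their change in bond order on average. The calculation also gives a synchronicity of 0.95 at the transition state.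

How is charge spread over the ring? The calculation puts 0.20 e on C5 at the transition state, -0.24 e on N7 and -0.21 e on N1.

How high is the barrier? On the convention: barriers are counted from the reactant as the data set optimised it on its own; unless something else is named they are given in electronic energy, in the gas phase, at B3LYP-D3/TZVP. The energies are the RGD1 data set's own, at B3LYP-D3/TZVP; the set assigned the saddle point to this reaction with a trained classifier and reports no path followed from it at a DFT level; bond orders and charges are ours, at B3LYP-D3(BJ)/def2-SVP on the data set's geometries. The calculation gives a barrier in electronic energy at B3LYP-D3/TZVP in the gas phase (above the reactant as the data set optimised it on its own) that comes to 75.0 kcal/mol. For the two sides it gives a reaction energy of -12.2 kcal/mol in electronic energy at B3LYP-D3/TZVP in the gas phase (between the molecules of the two sides, each as the data set optimised it on its own). At this level the step is more downhill than the forecaster's guess of close to thermoneutral. The way back has a reverse barrier of 87.3 kcal/mol in electronic energy at B3LYP-D3/TZVP in the gas phase (above the product as the data set optimised it on its own).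

What became of the forecast, item by item? On the barrier: the blind forecast of 40.0 kcal/mol for the barrier in electronic energy at B3LYP-D3/TZVP in the gas phase (above the reactant as the data set optimised it on its own) lies 35.0 kcal/mol under the calculated value. On the place of the transition state: the blind forecast that the transition state would be central does not hold: this is an early transition state. On the forming bond: the blind forecast of 2.02 Å for C5-N1 at the transition state is 0.05 Å shorter than the calculated value and counts as a hit. On the breaking bond: the forecast of 1.92 Å for N7-N1 is 0.18 Å longer than the calculated value.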